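A: Take `CS[C:6]1=[CH:2][C@@H:8]2[CH:11]=[C:10](c3ccccc3)[C@H:4]1[C:9](=O)[O:7]2>>O=[C:9]=[O:7].CS[c:6]1[cH:4][c:10](-c2ccccc2)[cH:11][cH:8][cH:2]1`. The forecaster reasoned that the lactone bridge should leave as carbon dioxide and that the six ring carbons should relax into a benzene ring.

B: What sort of step is that, formally?

A: The step drawn here, read from left to right, is a retro-Diels-Alder loss of carbon dioxide from the bicyclic adduct of a 2-pyrone and an alkyne.

B: Walk me through the drawing, then.

A: C9 carries the carbonyl oxygen and is joined to C4, while O7 links C9 to C8. C4 and C8 are the two bridgeheads of a six-membered carbon ring. That ring holds two double bonds, C6-C2 and C10-C11. C6 bears the methylthio group and C10 bears the phenyl group. Two bonds break, C4-C9 and C8-O7.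

B: What did the forecaster make of the driving force?

A: It reasoned that the step should release a great deal of energy. The forecaster expected an early transition state, so both breaking bonds should be only moderately stretched.

B: Would the two bonds stretch equally?

A: The forecaster expected C4-C9 to be the longer of the two at the saddle point. It argued that conjugation developing through C4 toward C6 and C10 should compensate for that cleavage. It also reasoned that C9 could accept partial negative charge through its oxygens. C8-O7 was expected to lag, since that bond should be shorter to begin with.

B: And the height of the barrier?

A: The forecaster thought that the methylthio and phenyl groups should donate into the developing ring. It concluded that these groups should lower the barrier a little.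

B: Now to the computed structures. What happens at C4-C9?

A: The calculation has a C4-C9 distance of 1.55 Å at the reactant end of the path and a C4-C9 distance of 1.69 Å at the transition state. The forecast of 2.20 Å for C4-C9 was 0.51 Å too long.

B: And the carbon-oxygen bond, C8-O7?

A: The optimised structures show a C8-O7 distance of 1.47 Å at the reactant end of the path and a C8-O7 distance of 1.96 Å at the transition state. The forecast of 2.05 Å for C8-O7 was 0.09 Å too long, which counts as a hit.

B: What do the bond orders say at the saddle point?

A: The bond orders are of Wiberg's kind, in the IAO basis and the charges are IAO charges, at B3LYP-D3(BJ)/def2-SVP. The bond order of C8-O7 at the transition state, 0.43, is smaller than that of C4-C9, 0.72. Within the ring stand a C10-C11 bond order of 1.65 at the transition state and a C6-C2 bond order of 1.60. Beside them stand a C4-C10 bond order of 1.05 and a C11-C8 bond order of 1.17. The departing unit carries an O7-C9 bond order of 1.39.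

B: What about the charges on that unit?

A: Its oxygen shows O7 with a charge of -0.34 e at the reactant end of the path and O7 with a charge of -0.42 e at the transition state. Its carbon shows C9 with a charge of 0.52 e at the reactant end of the path and C9 with a charge of 0.52 e at the transition state.

B: How far have the two breaking bonds come by that point?

A: C4-C9 has made 21% of its change in bond order, and C8-O7 has made 51% of its change in bond order. The forecast that C4-C9 would be the longer bond and that C8-O7 would lag does not hold. On average the two breaking bonds stand at 36% of their change in bond order. The blind forecast that the transition state would be early holds: the saddle point is early.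

B: Then on to the energies. Where do the two sides of the step stand?

A: Energies are given in electronic energy at ωB97M-V/def2-TZVP//B3LYP-D3(BJ)/def2-SVP in the gas phase, unless something else is named, and a barrier is counted from the reactant at its lowest located minimum. For the whole step the computed figure is a reaction energy of -40.0 kcal/mol in electronic energy between the separate, relaxed molecules of the two sides at ωB97M-V/def2-TZVP//B3LYP-D3(BJ)/def2-SVP in the gas phase.

B: Does a continuum medium change the climb?

A: Going from the gas phase to a conductor-like polarizable continuum model of acetonitrile at B3LYP-D3(BJ)/def2-SVP, in electronic energy, lowers the barrier, counted from the reactant at its lowest located minimum, by 1.7 kcal/mol. Going from the gas phase to a conductor-like polarizable continuum model of toluene at B3LYP-D3(BJ)/def2-SVP, in electronic energy, moves the barrier, counted from the reactant at its lowest located minimum, by 0.8 kcal/mol, which counts as about the same.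

B: And how high is the barrier across the methods?

A: On the geometries optimised at B3LYP-D3(BJ)/def2-SVP, the saddle point's and those of the minima on both sides, the barrier in electronic energy above the reactant at its lowest located minimum in the gas phase comes to 12.4 kcal/mol at B3LYP-D3(BJ)/def2-SVP, 10.6 kcal/mol at B3LYP-D3(BJ)/def2-TZVP, 15.8 kcal/mol at ωB97X-D/6-311+G(d,p), 17.9 kcal/mol at ωB97X-D/def2-SVP and 17.3 kcal/mol at ωB97M-V/def2-TZVP. The blind forecast of 27.0 kcal/mol for the barrier in electronic energy above the reactant at its lowest located minimum at ωB97M-V/def2-TZVP//B3LYP-D3(BJ)/def2-SVP in the gas phase was 9.7 kcal/mol too high.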